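`CN1[CH2:1][C:4](c2ccc([N+](=O)[O-])cc2)=[C:8](C)[CH2:7]1>>Cn1[cH:1][c:4](-c2ccc([N+](=O)[O-])cc2)[c:8](C)[cH:7]1.[H][H]`

`CN1[CH2:1][C:4](c2ccccc2)=[C:8](C)[CH2:7]1>>Cn1[cH:1][c:4](-c2ccccc2)[c:8](C)[cH:7]1.[H][H]`

The two reactions shown share their class: either one, taken from left to right as drawn, is a loss of dihydrogen from a five-membered ring (a 1,4-elimination across the ring).

The two structures differ in one group: the substituent on C4 is 4-nitrophenyl in the 4-nitrophenyl member and phenyl in the phenyl member. On the left-hand side of each reaction stands one molecule, a five-membered ring of one nitrogen and four carbons. The nitrogen carries a methyl group and is bonded to C1 and C7, both methylene carbons; C4 and C8 stand between them, joined by a double bond, and C8 carries a methyl group. C1 holds H1 among its hydrogens, and C7 holds H7. On the right-hand side stand two molecules: a pyrrole ring and dihydrogen. The new bond between hydrogens is H1-H7, and H1-C1 and C7-H7 are gone. In a Kekulé drawing of the pyrrole ring, C1-C4 rises to a double bond, C8-C7 rises to a double bond, and C4-C8 drops to a single bond. The changed group stands on C4 on both sides. C4 is next to C1, the carbon of H1-C1, and is separated from C7, the carbon of C7-H7, by C8. In the 4-nitrophenyl member the nitro group sits further off, on the benzene carbon opposite the one bonded to C4; the phenyl member has a hydrogen at that carbon.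

Neither kind of energy has structures of its own: structures and harmonic frequencies are those of B3LYP-D3(BJ)/def2-SVP; reaction energies are ranked with their signs, the more negative being the lower, and not ranked at 1.0 kcal/mol or less apart; only the kind of energy changes; level and medium stay B3LYP-D3(BJ)/def2-SVP and the gas phase; right-hand side less left-hand side, taken between the separate, relaxed molecules of the two sides: that is either member's reaction energy; in the free energies the temperature is 298.15 K and each molecule is an ideal gas at 1 atm; where one molecule becomes two, vibration is traded for the free motion of a further molecule, and the entropy so gained puts the reaction energy in free energy below the electronic one. In electronic energy, 5.0 kcal/mol is computed as the reaction energy of the 4-nitrophenyl member, 6.2 kcal/mol as that of the phenyl member; the 4-nitrophenyl member's reaction energy is the lower of the two, by 1.2 kcal/mol. The 4-nitrophenyl member has a reaction energy of -9.7 kcal/mol in free energy, the phenyl member one of -8.5 kcal/mol: the 4-nitrophenyl member is lower in reaction energy by 1.2 kcal/mol. The difference, the phenyl member's reaction energy less the 4-nitrophenyl member's, is what a formal exchange would cost or give: the phenyl member's reaction forwards together with the 4-nitrophenyl member's backwards. As the kind of energy changes, the 4-nitrophenyl member's reaction energy shifts by -14.7 kcal/mol, the phenyl member's by -14.7 kcal/mol; the difference is +1.2 kcal/mol both times: unchanged to the tenth. In this class, where 213 pairs of 178 reactions are counted, a pair's difference changes by a median of 0.2 kcal/mol, against 14.7 kcal/mol for a reaction energy alone, both as sizes; in eight pairs out of ten the change is 0.4 kcal/mol or less; 88 pairs can be ranked in electronic energy, and in free energy the ranking is unchanged in 74, reversed in none and lost, as too close, in 14; that count includes this pair. Looking ahead to the next pair of this class, the difference in electronic energy is kept as the estimate in free energy, with 0.4 kcal/mol either way covering eight cases out of ten; of the 88 ranked pairs the ranking survives in 74; single reaction energies are shifted at least twice as much, 14.7 kcal/mol against 0.2 kcal/mol in the median; whether the harmonic treatment is right in itself, these counts do not say. In this pair the difference is the same to the tenth at both settings, within the rule's 0.4 kcal/mol; and the 4-nitrophenyl member keeps the lower reaction energy from electronic energy to free energy.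

How often such an estimate holds was counted on some computed cases of the class; for further cases it may hold less often.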